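The propyl member: `CCC[C:5]#[N+:4][S-:9].CO[CH:2]=[CH2:8]>>CCC[C:5]1=[N:4][S:9][CH2:8][C@H:2]1OC`

The 2-fluorophenyl member: `Fc1ccccc1[C:5]#[N+:4][S-:9].CO[CH:2]=[CH2:8]>>CO[C@@H:2]1[C:5](c2ccccc2F)=[N:4][S:9][CH2:8]1`

The pair shown is made of two reactions of a single class: each time, from left to right as drawn, a 1,3-dipolar cycloaddition of a nitrile sulfide to an alkene.

Same in the propyl member and the 2-fluorophenyl member: the alkene, with a methoxy group on C2 and a bare methylene end at C8, and the nitrile sulfide core, the chain C5, N4, S9, with a formal plus on N4 and a formal minus on S9. Left-hand side, each time: those two separate molecules. Right-hand side, each time: one molecule, a five-membered ring running C5, N4, S9, C8, C2 and back to C5.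

The right-hand side has two single bonds that the left-hand side lacks: C5-C2 and S9-C8. Gone are the formal charges on N4 and S9. C5-N4, drawn triple on the left, is drawn double in the ring. C2-C8 drops to a single bond.

The one group changed is the substituent on C5: a propyl chain in the propyl member, a 2-fluorophenyl ring in the 2-fluorophenyl member. On both sides of each reaction, that group is bonded directly to C5, an atom whose bonds change. The fluorine stands on the ring carbon adjacent to the one bonded to C5, three bonds away from C5.

The reaction energies compared are electronic ones, for the gas phase; for both members the reaction energy is taken between the separate, relaxed molecules of the two sides, right-hand side less left-hand side; reactants and products keep the structures optimised at B3LYP-D3(BJ)/def2-SVP, at whichever level their energy is computed; lower means more negative or less positive, and a lower member is named only where the two differ by more than 1.0 kcal/mol.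

At B3LYP-D3(BJ)/def2-SVP, -38.7 kcal/mol is computed as the reaction energy of the propyl member, -38.5 kcal/mol as that of the 2-fluorophenyl member: a difference of 0.2 kcal/mol, too close to call.

At ωB97M-V/def2-TZVP the reaction energy of the propyl member is -45.4 kcal/mol and that of the 2-fluorophenyl member -46.9 kcal/mol, so that the 2-fluorophenyl member lies 1.5 kcal/mol lower.

Run the 2-fluorophenyl member's reaction forwards and the propyl member's backwards, on paper: the energy of that exchange is the 2-fluorophenyl member's reaction energy less the propyl member's.

As the level changes, the propyl member's reaction energy shifts by -6.7 kcal/mol, the 2-fluorophenyl member's by -8.4 kcal/mol; the difference between the two changes by 1.7 kcal/mol, from +0.2 kcal/mol to -1.5 kcal/mol.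

Within the class (1,131 counted pairs from 621 reactions), the median shift of a reaction energy is 7.4 kcal/mol in size, the median change of a difference 0.5 kcal/mol; eight in ten differences change by 1.1 kcal/mol or less; a lower member is named at B3LYP-D3(BJ)/def2-SVP in 879 pairs; at ωB97M-V/def2-TZVP that member stays lower in 798, gives way in none, and the call is too close in 81; the pairs counted for the class include this pair.

On a further pair from this class, estimate the difference at ωB97M-V/def2-TZVP by the one at B3LYP-D3(BJ)/def2-SVP; eight times out of ten the two lie within 1.1 kcal/mol; the lower member stays the lower in 798 of 879 pairs that can be ranked; a difference changes by 0.5 kcal/mol in the median, a reaction energy on its own shifts by 7.4 kcal/mol: at least twice as much; what is measured is the change of level, not the error of either level.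

The rule, applied to this pair, misses by 1.7 kcal/mol, outside the 1.1 kcal/mol allowed; and a ranking is possible at ωB97M-V/def2-TZVP (the 2-fluorophenyl member lower) but not at B3LYP-D3(BJ)/def2-SVP.

How often such an estimate holds was counted on some computed cases of the class; for further cases it may hold less often.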